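Take the ring of atoms in which the bonds change, and let us write the step out beside it: `CC(=O)/[CH:5]=[CH:6]/[CH:2]=[CH2:4].FC(F)[CH:8]=[O:3]>>CC(=O)[C@H:5]1[CH:6]=[CH:2][CH2:4][O:3][C@H:8]1C(F)F`. Going round, the ring has six atoms: C5, C6, C2, C4, O3 and C8. The carbonyl group that stays out of the reaction stands on C5, and the difluoromethyl group stands on C8. As drawn, from left to right, this step is a hetero-Diels-Alder reaction of a diene with a heterodienophile. Reading the board, C5-C8 forms and C4-O3 forms. C8-O3 drops to a single bond, C5-C6 drops to a single bond, and C2-C4 drops to a single bond. C6-C2 gains double-bond character. The saddle point we look at is endo, with the difluoromethyl group as reference, and s-trans at the carbonyl group on C5.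

How high is that saddle point? One saddle point can be quoted as several numbers, all correct, so what exactly do we mean by its height? From where do we count, and what becomes of the count when we keep the geometries and change the level? And where does the step lead?

We need one convention on the board before any energy: unless something else is named, an energy here is an electronic energy at ωB97M-V/def2-TZVP on geometries from B3LYP-D3(BJ)/def2-SVP in the gas phase and a barrier is counted from the separated molecules. Our opening number for the height is then a 19.8 kcal/mol barrier at ωB97M-V/def2-TZVP//B3LYP-D3(BJ)/def2-SVP in the gas phase, in electronic energy, above the separated molecules.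

Our zero so far is the two molecules, each on its own. But the two partners also meet in a complex, and that minimum at the reactant end of the path is a starting point of its own. The same saddle point carries a 21.5 kcal/mol barrier at ωB97M-V/def2-TZVP//B3LYP-D3(BJ)/def2-SVP in the gas phase, in electronic energy, above the complex of the two partners. We can also read the distance between the two zeros at the level of the geometries. Counted from the complex of the two partners the barrier in electronic energy at B3LYP-D3(BJ)/def2-SVP in the gas phase is 4.4 kcal/mol higher than counted from the separated molecules. Keep basis-set superposition in mind: with a double-zeta basis, partners that sit close use each other's basis functions, so the complex and the saddle point both come out a few kcal/mol too low relative to the separated molecules.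

Now we hold the geometries still and change only the method. On the geometries optimised at B3LYP-D3(BJ)/def2-SVP, the saddle point's and those of the minima on both sides, the barrier in electronic energy above the separated molecules in the gas phase comes to 13.3 kcal/mol at B3LYP-D3(BJ)/def2-SVP, 22.4 kcal/mol at B3LYP/6-31G(d), 18.9 kcal/mol at M06-2X/def2-TZVP, 16.3 kcal/mol at PBE0-D3(BJ)/def2-TZVP and 19.8 kcal/mol at ωB97M-V/def2-TZVP. Let us take three of these in turn against the level of the geometries. Start with the first of them: going from B3LYP-D3(BJ)/def2-SVP to B3LYP/6-31G(d)//B3LYP-D3(BJ)/def2-SVP, in electronic energy in the gas phase, raises the barrier, counted from the separated molecules, by 9.1 kcal/mol. Next on the board, going from B3LYP-D3(BJ)/def2-SVP to M06-2X/def2-TZVP//B3LYP-D3(BJ)/def2-SVP, in electronic energy in the gas phase, raises the barrier, counted from the separated molecules, by 5.6 kcal/mol. And for the third, going from B3LYP-D3(BJ)/def2-SVP to PBE0-D3(BJ)/def2-TZVP//B3LYP-D3(BJ)/def2-SVP, in electronic energy in the gas phase, raises the barrier, counted from the separated molecules, by 3.0 kcal/mol.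

Where does all this lead? The path ends in the ring `CC(=O)[C@H]1C=CCO[C@H]1C(F)F`. The step delivers a -24.4 kcal/mol reaction energy at ωB97M-V/def2-TZVP//B3LYP-D3(BJ)/def2-SVP in the gas phase, in electronic energy, between the minima at the two ends of the path. The path also carries a -22.0 kcal/mol reaction energy at B3LYP-D3(BJ)/def2-SVP in the gas phase, in electronic energy, between the minima at the two ends of the path.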